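Let us start where the forecaster started, with nothing on the board but `CC(=O)[C:9]([C:4](C)=[O:7])=[C:1]=[O:5].C[C:10]#[CH:6]>>CC(=O)[c:9]1[c:4](C)[o:7][c:10](C)[cH:6][c:1]1=[O:5]`. The forecaster pictured the chain from O7 across C4 and C9 to C1 as the four-atom component, with the alkyne supplying the remaining two atoms.

The step drawn here, read from left to right, is a [4+2] cycloaddition of an alpha-oxoketene with an alkyne to a 4H-pyran-4-one. Partner A is `CC(=O)[C:9](=[C:1]=[O:5])[C:4](C)=[O:7]`, which bears C1, C4, O5, O7 and C9, and partner B is `[CH:6]#[C:10]C`, which bears C6 and C10.

We should read the drawing slowly. C9 holds three carbon neighbours: C1, C4 and the carbon of a second acetyl group. C1 is the middle carbon of the ketene, double to C9 and double to O5. C4 bears a methyl group and O7. In the alkyne, C10 carries the methyl group and C6 carries the hydrogen. Two bonds form, O7-C10 and C1-C6. The drawn product has a six-membered ring with one oxygen in it.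

Now the forecaster's reasoning from there. The forecaster reasoned that C1 was strongly electrophilic, flanked by the cumulated oxygen and by an acetyl group on C9 that pulled electron density away. It argued that C6 was the more nucleophilic end of the alkyne and that the methyl group would stabilize positive character developing at C10. The forecaster concluded that C1 should pair with C6 and O7 with C10. It expected C1-C6 to be well advanced at the transition state and O7-C10 to trail a long way behind, with the oxygen-carbon distance considerably longer than the carbon-carbon one.

For the height of the step, there were two sides to weigh. The forecaster judged alkynes to be poorer two-carbon partners than alkenes, with a less polarizable triple bond and a linear unit that had to bend. It also thought the cumulated ketene carbon would cost some geometry. Against this, the forecaster argued that the strongly electron-poor four-atom unit would narrow the gap to the electron-rich methylated alkyne. The barrier estimate was expected to come from balancing those two sides.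

Last came the look of the transition state. The forecaster reasoned that the second bond would be barely formed and the first only partly formed, with the ring still distant from its final geometry. It concluded that the transition state would be central.

Now the calculation, and two distances on the board. We begin with the oxygen-carbon contact. The optimised structure has O7-C10 measuring 2.35 Å at the transition state. The forecast of 2.60 Å for O7-C10 was 0.25 Å too long.

We turn to the carbon-carbon contact. Here the saddle point shows C1-C6 measuring 1.97 Å. The forecast of 2.12 Å for C1-C6 was 0.15 Å too long, which counts as a hit. Beside these two distances we set O7-C10 measuring 1.36 Å at the product end of the path and C1-C6 measuring 1.47 Å.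

Next comes the height of the step, and with it a convention for the board. Unless something else is named, an energy here is an electronic energy at ωB97M-V/def2-TZVP on geometries from B3LYP-D3(BJ)/def2-SVP in the gas phase, and a barrier is counted from the separated molecules. The calculation gives a 19.2 kcal/mol barrier in electronic energy above the separated molecules at ωB97M-V/def2-TZVP//B3LYP-D3(BJ)/def2-SVP in the gas phase. The blind forecast of 23.0 kcal/mol for the barrier in electronic energy above the separated molecules at ωB97M-V/def2-TZVP//B3LYP-D3(BJ)/def2-SVP in the gas phase was 3.8 kcal/mol too high.

For the step as a whole we write down a reaction energy of -55.6 kcal/mol in electronic energy between the separate, relaxed molecules of the two sides at ωB97M-V/def2-TZVP//B3LYP-D3(BJ)/def2-SVP in the gas phase. The path has a single stage.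

We need one more convention for the last question. By bond order is meant the Wiberg bond order in the IAO basis, by charge the IAO charge, at B3LYP-D3(BJ)/def2-SVP. With that in place, we can ask how far each bond has come. The bond order of O7-C10 at the transition state, 0.10, is smaller than that of C1-C6, 0.40. O7-C10 has made 10% of its change in bond order at the transition state, and C1-C6 has made 37% of its change in bond order.

Let us look inside the two partners as well. In partner A the saddle point has an O7-C4 bond order of 1.67, a C4-C9 bond order of 1.12 and a C9-C1 bond order of 1.35. In partner B we read a C10-C6 bond order of 2.43. Charge goes on the board too: partner A has taken up 0.24 e of charge at the transition state, and partner B has given up 0.24 e of charge at the transition state.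

We can now put the two new bonds on one scale. On average the two forming bonds stand at 23% of their change in bond order at the transition state. The blind forecast that the transition state would be central does not hold: the transition state is early.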